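Student: How high is the barrier for closing this pyrazole ring, and what does the saddle point look like?

Let me begin with what a forecaster had at hand before any number existed. It saw the two drawn molecules, the list of bonds that change, and the question; it saw no energy, no length and no bond order. The reaction is `C[N-:2][N+:6]#[C:4]C(F)(F)F.C1CC1[C:1]#[CH:3]>>C[n:2]1[n:6][c:4](C(F)(F)F)[c:1](C2CC2)[cH:3]1`, and partner A is `C[N-:2][N+:6]#[C:4]C(F)(F)F`, which bears N2, C4 and N6, and partner B is `[CH:3]#[C:1]C1CC1`, which bears C1 and C3. In partner A the nitrogen N2 bears a methyl group and the carbon C4 bears a trifluoromethyl group, with N6 between them. In partner B the carbon C1 bears the cyclopropyl ring and C3 bears a hydrogen. C4-C1 forms and N2-C3 forms, so a five-membered ring closes, and the product is `Cn1cc(C2CC2)c(C(F)(F)F)n1`.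

Now the reasoning from the structures alone. The forecaster reasoned that no bond is formally broken while two new ones are made, so that the step should release a great deal of energy. From that it expected a transition state that comes early, with both new bonds still long. On the barrier, the forecaster thought that the trifluoromethyl group would make C4 the electrophilic end of partner A. It reasoned that the cyclopropyl group would leave C3 as the nucleophilic end of the triple bond, so that joining C4 to C1 would be the less matched pairing. The forecaster expected this pairing to cost something, but it judged that the reactive dipole and the stable ring product would keep the barrier from being large. On the lengths, the forecaster argued that the bond at the activated C4 should be the shorter of the two, while the bond from N2 should be the longer.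

Next, what the calculation gives, beginning with geometry. At the saddle point the reacting atoms form a ring of five atoms, and the vibration that carries the system across it has a single imaginary frequency of 331i cm-1. The carbon-carbon contact comes out as C4-C1 measuring 2.33 Å at the transition state, and the forecast of 2.25 Å for C4-C1 came out 0.08 Å too short, which counts as a hit. For scale, the finished ring has C4-C1 measuring 1.42 Å at the product end of the path. The nitrogen-carbon contact comes out as N2-C3 measuring 2.43 Å at the transition state. On that distance, the forecast of 2.45 Å for N2-C3 came out 0.02 Å too long, which counts as a hit. In the finished ring the optimised structure has N2-C3 measuring 1.36 Å at the product end of the path.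

How far have the bonds come? A word on terms: by bond order is meant the Wiberg bond order in the IAO basis, by charge the IAO charge, at B3LYP-D3(BJ)/def2-SVP. Between the two new bonds, the bond order of C4-C1 at the transition state, 0.22, and that of N2-C3, 0.19, are about the same. Counted as progress, the two forming bonds have made 16% of their change in bond order on average at the transition state. The triple bond of partner B appears as C1-C3 with a bond order of 2.61. As to where the saddle point lies on the path, the blind forecast that the transition state would be early holds: this is an early transition state.

Then the energies, which need a convention: what follows is electronic energy at B3LYP-D3(BJ)/def2-TZVP on geometries from B3LYP-D3(BJ)/def2-SVP in the gas phase wherever nothing else is named, with each barrier counted from the complex of the two partners. The two ends of the path are separated by a -102.4 kcal/mol reaction energy in electronic energy between the minima at the two ends of the path at B3LYP-D3(BJ)/def2-TZVP//B3LYP-D3(BJ)/def2-SVP in the gas phase. For the climb itself several methods were applied to one set of geometries: with the saddle point and the minima on both sides kept as optimised at B3LYP-D3(BJ)/def2-SVP, the barrier in electronic energy above the complex of the two partners in the gas phase comes to 10.2 kcal/mol at B3LYP-D3(BJ)/def2-SVP, 11.9 kcal/mol at B3LYP/6-31G(d), 9.2 kcal/mol at B3LYP-D3(BJ)/6-31G(d), 14.1 kcal/mol at M06-2X/def2-TZVP and 11.3 kcal/mol at B3LYP-D3(BJ)/def2-TZVP. The blind forecast of 13.0 kcal/mol for the barrier in electronic energy above the complex of the two partners at B3LYP-D3(BJ)/def2-TZVP//B3LYP-D3(BJ)/def2-SVP in the gas phase came out 1.7 kcal/mol too high, which counts as a hit.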